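`COC(=O)[C:2]1=[C:7](c2ccccn2)[N:10](C)[C:4](=[O:1])[C:6]1=[O:5]>>COC(=O)[C:2](/[C:7](c1ccccn1)=[N:10]/C)=[C:6]=[O:5].[C-:4]#[O+:1]`

`COC(=O)[C:2]1=[C:7](C(F)(F)F)[N:10](C)[C:4](=[O:1])[C:6]1=O>>COC(=O)[C:2](/[C:7](C(F)(F)F)=[N:10]/C)=[C:6]=O.[C-:4]#[O+:1]`

The two reactions shown share their class: either one, taken from left to right as drawn, is a loss of carbon monoxide from a pyrrole-2,3-dione to an imidoylketene.

In the 2-pyridyl member and the trifluoromethyl member alike, the left-hand side is a single molecule: a five-membered ring of four carbons and one nitrogen, with a methyl group on the nitrogen and a methyl ester on one ring carbon. The ring runs C2, C7, N10, C4, C6, and C4 and C6 each carry a carbonyl oxygen. The right-hand side is two molecules: carbon monoxide, made up of C4 and O1, and an open chain in which C6 with its oxygen forms a ketene end on C2. Two bonds of the ring are gone: N10-C4 and C4-C6 break. No new connection between atoms appears on the right-hand side; its new feature is a set of multiple bonds. C6-C2 rises to a double bond, N10-C7 rises to a double bond, and C2-C7 drops to a single bond. C4-O1 is drawn double on the left-hand side and triple on the right-hand side. The one group that is changed stands on C7: a 2-pyridyl group in one member, a trifluoromethyl group in the other. On the left-hand side C7 is the ring atom between C2 and N10; on the right-hand side it is the imine carbon of the chain, still bonded to both. On each side the group therefore sits on an atom whose own bonds change order and next to N10, an atom of a breaking bond, while C4 and C6 lie further off.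

Lower means further towards the negative; at 1.0 kcal/mol or less apart, two reaction energies are too close to call; the reaction energies compared are electronic ones, for the gas phase; either member's reaction energy is a difference between the separate, relaxed molecules of the two sides: right-hand side less left-hand side; reactants and products keep the structures optimised at B3LYP-D3(BJ)/def2-SVP, at whichever level their energy is computed.

At M06-2X/def2-TZVP, 30.3 kcal/mol is computed as the reaction energy of the 2-pyridyl member, 23.8 kcal/mol as that of the trifluoromethyl member, so that the trifluoromethyl member lies 6.5 kcal/mol lower.

The 2-pyridyl member's reaction energy at ωB97M-V/def2-TZVP amounts to 30.1 kcal/mol, the trifluoromethyl member's to 24.4 kcal/mol, so that the trifluoromethyl member lies 5.7 kcal/mol lower.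

The difference, the trifluoromethyl member's reaction energy less the 2-pyridyl member's, is itself a reaction energy: that of a formal exchange, the trifluoromethyl member's reaction run forwards and the 2-pyridyl member's run backwards.

On going from M06-2X/def2-TZVP to ωB97M-V/def2-TZVP the reaction energy of the 2-pyridyl member shifts by -0.2 kcal/mol, the one of the trifluoromethyl member by +0.6 kcal/mol; that takes the difference from -6.5 kcal/mol to -5.7 kcal/mol: a change of 0.8 kcal/mol.

The count for this class covers 252 pairs built from 158 reactions: a pair's difference changes by a median of 0.3 kcal/mol, against 0.3 kcal/mol for a reaction energy alone, both as sizes; in eight pairs out of ten the change is 0.6 kcal/mol or less; of 190 pairs with a lower member at M06-2X/def2-TZVP, that member is still the lower at ωB97M-V/def2-TZVP in 181, the other one in none, and the call is too close in 9; this pair is one of the pairs counted for the class.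

For a pair of the class that was not counted, carry the difference at M06-2X/def2-TZVP over unchanged; eight times out of ten the difference at ωB97M-V/def2-TZVP lies within 0.6 kcal/mol of that; in 181 of the 190 ranked pairs the lower member stays the same; single reaction energies are shifted no more than differences in this class: 0.3 kcal/mol against 0.3 kcal/mol in the median; the counts compare one setting with the other and give no verdict on either level.

The rule, applied to this pair, misses by 0.8 kcal/mol, outside the 0.6 kcal/mol allowed; the trifluoromethyl member stays the lower member, at M06-2X/def2-TZVP and at ωB97M-V/def2-TZVP.

How often such an estimate holds was counted on some computed cases of the class; for further cases it may hold less often.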